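Start with the drawing, and with what sits around the reacting atoms: `COC(=O)[C@H]1[C@H](C(F)(F)F)[C@@H:4]2[C:2](=O)[O:3][C@H:5]1[CH:8]=[CH:7]2>>O=[C:2]=[O:3].COC(=O)[C@H]1[C@H](C(F)(F)F)[CH:4]=[CH:7][CH:8]=[CH:5]1`. The bridgehead carbon C4 carries the lactone carbonyl carbon C2, and its neighbour in the ring bears the trifluoromethyl group. The other bridgehead, C5, carries the ring oxygen O3, and its neighbour in the ring bears the ester group. The alkene carbons complete the picture: C7 is bonded to C4, and C8 is bonded to C5.

The step drawn here, read from left to right, is a retro-Diels-Alder loss of carbon dioxide from the bicyclic adduct of a 2-pyrone and an alkene.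

On the right of the arrow, C4-C2 and C5-O3 break, and the C2 and O3 bridge leaves as carbon dioxide. C4-C7 and C8-C5 each rise to a double bond, C7-C8 drops to a single bond, and O3-C2 rises to a double bond. The ring left behind has six members and holds a conjugated diene, with the ester and trifluoromethyl groups still in place.

How hard should that be? The forecaster reasoned that two single bonds would break at once. It thought the forming pi bonds and the linear product would repay that cost only in part. The forecaster expected the ester and trifluoromethyl groups to lower the barrier somewhat. The forecaster concluded that crossing the barrier would take heating. The forecaster judged that losing a very stable small molecule and building a conjugated diene would make the step clearly downhill on electronic energy.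

Now for the numbers. Unless something else is named, an energy here is an electronic energy at ωB97M-V/def2-TZVP on geometries from B3LYP-D3(BJ)/def2-SVP in the gas phase, and a barrier is counted from the reactant at its lowest located minimum. For this one molecule, the calculation finds a barrier of 39.9 kcal/mol in electronic energy above the reactant at its lowest located minimum at ωB97M-V/def2-TZVP//B3LYP-D3(BJ)/def2-SVP in the gas phase. The blind forecast of 29.0 kcal/mol for the barrier in electronic energy above the reactant at its lowest located minimum at ωB97M-V/def2-TZVP//B3LYP-D3(BJ)/def2-SVP in the gas phase was 10.9 kcal/mol too low.

The left side holds a single molecule, and the path has its own minimum at that end. That starting point carries a barrier of 39.9 kcal/mol in electronic energy above the minimum at the reactant end of the path at ωB97M-V/def2-TZVP//B3LYP-D3(BJ)/def2-SVP in the gas phase.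

Next, keep the structures and change the method: the barrier in electronic energy above the reactant at its lowest located minimum in the gas phase, always with the saddle point and the minima on both sides as optimised at B3LYP-D3(BJ)/def2-SVP, comes to 32.9 kcal/mol at B3LYP-D3(BJ)/def2-SVP, 40.4 kcal/mol at M06-2X/def2-TZVP, 38.2 kcal/mol at PBE0-D3(BJ)/def2-SVP, 37.4 kcal/mol at ωB97X-D/6-311+G(d,p) and 39.9 kcal/mol at ωB97M-V/def2-TZVP. Each method can also be set against the one that supplied the geometries. For the first of these comparisons, going from B3LYP-D3(BJ)/def2-SVP to M06-2X/def2-TZVP//B3LYP-D3(BJ)/def2-SVP, in electronic energy in the gas phase, raises the barrier, counted from the reactant at its lowest located minimum, by 7.5 kcal/mol. In the second, going from B3LYP-D3(BJ)/def2-SVP to PBE0-D3(BJ)/def2-SVP//B3LYP-D3(BJ)/def2-SVP, in electronic energy in the gas phase, raises the barrier, counted from the reactant at its lowest located minimum, by 5.3 kcal/mol. In the third, going from B3LYP-D3(BJ)/def2-SVP to ωB97X-D/6-311+G(d,p)//B3LYP-D3(BJ)/def2-SVP, in electronic energy in the gas phase, raises the barrier, counted from the reactant at its lowest located minimum, by 4.5 kcal/mol.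

That leaves the question of where the step leads, once the carbon dioxide has gone. The step ends with a reaction energy in electronic energy between the minima at the two ends of the path at ωB97M-V/def2-TZVP//B3LYP-D3(BJ)/def2-SVP in the gas phase that comes to -6.2 kcal/mol. It also shows a reaction energy in electronic energy between the minima at the two ends of the path at B3LYP-D3(BJ)/def2-SVP in the gas phase that comes to -9.2 kcal/mol. The products have a reaction energy in electronic energy between the separate, relaxed molecules of the two sides at ωB97M-V/def2-TZVP//B3LYP-D3(BJ)/def2-SVP in the gas phase that comes to -2.4 kcal/mol. The blind forecast of -17.0 kcal/mol for the reaction energy in electronic energy between the separate, relaxed molecules of the two sides at ωB97M-V/def2-TZVP//B3LYP-D3(BJ)/def2-SVP in the gas phase was 14.6 kcal/mol too low.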